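Begin with the groups as drawn: `COC(=O)C[N+:6](=[CH2:9])[O-:2].C/[CH:7]=[CH:4]/C(F)(F)F>>COC(=O)C[N:6]1[CH2:9][C@H:7](C)[C@@H:4](C(F)(F)F)[O:2]1`. On the left, N6 bears a formal positive charge, O2 bears a formal negative charge, and C9 is a methylene end joined to N6 by a double bond. The third substituent on N6 is a methylene link to the ester group. In the alkene, C7 bears the methyl group and C4 bears the trifluoromethyl group, and each of the two also bears one hydrogen.

Which bonds change? On the right, C9-C7 forms and O2-C4 forms, C9-N6 drops to a single bond, and C7-C4 drops to a single bond. The product holds a five-membered ring made of N6, C9, C7, C4 and O2, with the ester arm still on N6, the methyl group still on C7 and the trifluoromethyl group still on C4.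

As drawn, from left to right, this step is a 1,3-dipolar cycloaddition of a nitrone to an alkene.

What lies between the two sides? The calculation has a saddle point at which the reacting atoms form a ring of five atoms, and its shape is endo, with the methyl group as the reference group. That saddle point and the minima on both sides were optimised at B3LYP-D3(BJ)/def2-SVP; every other level is a single point on those geometries.

How high is the barrier on these structures? For the energies of this step, the level is B3LYP-D3(BJ)/def2-SVP in the gas phase, the energies are given in electronic energy and a barrier is counted from the separated molecules, unless something else is named. The step has a barrier of 5.1 kcal/mol at B3LYP-D3(BJ)/def2-SVP in the gas phase, in electronic energy, above the separated molecules.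

What do the other levels give for this same saddle point? Taking them in turn, the calculation gives a barrier of 13.9 kcal/mol at B3LYP/6-31G(d)//B3LYP-D3(BJ)/def2-SVP in the gas phase, in electronic energy, above the separated molecules. With the basis set of the geometry kept and another functional in place, the step has a barrier of 4.0 kcal/mol at PBE0-D3(BJ)/def2-SVP//B3LYP-D3(BJ)/def2-SVP in the gas phase, in electronic energy, above the separated molecules. The third single point brings a barrier of 14.6 kcal/mol at ωB97X-D/def2-TZVP//B3LYP-D3(BJ)/def2-SVP in the gas phase, in electronic energy, above the separated molecules.

And the other end of the path, the product against the two starting molecules? The geometry's own level brings a -34.6 kcal/mol reaction energy at B3LYP-D3(BJ)/def2-SVP in the gas phase, in electronic energy, between the separate, relaxed molecules of the two sides. The first single point has a -29.6 kcal/mol reaction energy at B3LYP/6-31G(d)//B3LYP-D3(BJ)/def2-SVP in the gas phase, in electronic energy, between the separate, relaxed molecules of the two sides. The second has a -41.7 kcal/mol reaction energy at PBE0-D3(BJ)/def2-SVP//B3LYP-D3(BJ)/def2-SVP in the gas phase, in electronic energy, between the separate, relaxed molecules of the two sides. The third has a -33.6 kcal/mol reaction energy at ωB97X-D/def2-TZVP//B3LYP-D3(BJ)/def2-SVP in the gas phase, in electronic energy, between the separate, relaxed molecules of the two sides.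

How far does each single point stand from the geometry's own level, barrier for barrier? Set against B3LYP-D3(BJ)/def2-SVP, B3LYP/6-31G(d)//B3LYP-D3(BJ)/def2-SVP raises the barrier, counted from the separated molecules, by 8.8 kcal/mol; both barriers are in electronic energy in the gas phase. Next in the same order, set against B3LYP-D3(BJ)/def2-SVP, PBE0-D3(BJ)/def2-SVP//B3LYP-D3(BJ)/def2-SVP lowers the barrier, counted from the separated molecules, by 1.1 kcal/mol; both barriers are in electronic energy in the gas phase. And for the third single point, set against B3LYP-D3(BJ)/def2-SVP, ωB97X-D/def2-TZVP//B3LYP-D3(BJ)/def2-SVP raises the barrier, counted from the separated molecules, by 9.5 kcal/mol; both barriers are in electronic energy in the gas phase.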